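`O=[N+]([O-])c1cccc([N+:1]([CH-:5][CH:7]=[CH2:3])=[CH2:2])c1`

The bonds to watch are C2-C3, N1-C2, C5-C7 and C7-C3: keep those four labels in view as you read the reaction, `O=[N+]([O-])c1cccc([N+:1]([CH-:5][CH:7]=[CH2:3])=[CH2:2])c1>>O=[N+]([O-])c1cccc([N:1]2[CH:5]=[CH:7][CH2:3][CH2:2]2)c1`. The step drawn here, read from left to right, is a 1,5-electrocyclisation of a C-vinyl azomethine ylide.

What do you have on the left? One molecule with an open chain of five atoms, C2, N1, C5, C7 and C3, attached to a benzene ring through N1. That benzene ring carries a nitro group meta to N1, and none of its own bonds changes in this step. N1 bears the formal positive charge and has three neighbours: the ring carbon, C2 and C5. C2 is a methylene end, joined to N1 by a double bond. C5 is a carbon with one hydrogen and the formal negative charge, and it has single bonds to N1 and to C7. C7 also has one hydrogen, and a double bond joins it to C3, the other methylene end of the chain.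

Which atoms have to meet? The two methylene ends, C2 and C3. C2-C3 forms. What happens to the bonds along the chain? N1-C2 drops to a single bond, C7-C3 drops to a single bond, and C5-C7 rises to a double bond.

What do you find on the right? A new five-membered ring made of N1, C2, C3, C7 and C5. N1 is now neutral and still bears the nitrophenyl group, and the formal charges on N1 and C5 are gone.

Counted from the reactant at its lowest located minimum: electronic energies, gas phase, geometries from B3LYP-D3(BJ)/def2-SVP throughout. 9.5 kcal/mol at B3LYP/def2-SVP, 8.5 kcal/mol at B3LYP-D3(BJ)/def2-SVP: this step's barrier moves by -1.0 kcal/mol between the two. Its class, 93 steps computed alike, has a median of -0.5 kcal/mol for that change, with eight of ten from -1.0 kcal/mol to +0.1 kcal/mol: this step lies at the lower edge of that span. The class's median move, -0.5 kcal/mol, is small: what counts on a next step of this class computed alike is the allowance: the barrier at B3LYP/def2-SVP with the median added came within 0.6 kcal/mol of the barrier at B3LYP-D3(BJ)/def2-SVP in eight of ten or more of these steps. For this step too the sum came within the allowance: 9.0 kcal/mol, 0.5 kcal/mol from its barrier at B3LYP-D3(BJ)/def2-SVP; with nothing added the two barriers lie 1.0 kcal/mol apart; this step is itself among the 93 steps counted.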